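Let us start with what sits around the reacting atoms. On the board we have the nitrone `C1CC1[N+:7](=[CH2:1])[O-:6]` and the alkyne `CN(C)C(=O)C[C:5]#[CH:8]`. In the nitrone, C1 carries two hydrogens and is doubly bonded to N7. N7 carries a cyclopropyl group and the formal positive charge, and O6 holds the formal negative charge. In the alkyne, C5 and C8 share the triple bond. C8 is the terminal carbon with its one hydrogen, and C5 carries a methylene tied to the dimethylamide group.

Two atoms of the nitrone, C1 and O6, have to meet the two alkyne carbons, and we can pair them in two ways. We draw the pairing with oxygen on the substituted carbon: `C1CC1[N+:7](=[CH2:1])[O-:6].CN(C)C(=O)C[C:5]#[CH:8]>>CN(C)C(=O)C[C:5]1=[CH:8][CH2:1][N:7](C2CC2)[O:6]1`. We call this the substituted carbon at oxygen path. Here C1-C8 forms and O6-C5 forms, and the amide arm ends up on the ring carbon bonded to O6 in `CN(C)C(=O)CC1=CCN(C2CC2)O1`. The other pairing is the substituted carbon at carbon path: `C1CC1[N+:7](=[CH2:1])[O-:6].CN(C)C(=O)C[C:5]#[CH:8]>>CN(C)C(=O)C[C:5]1=[CH:8][O:6][N:7](C2CC2)[CH2:1]1`. Here C1-C5 forms and O6-C8 forms, and the arm ends up on the ring carbon bonded to C1 in `CN(C)C(=O)C[C:5]1=[CH:8][O:6][N:7](C2CC2)[CH2:1]1`. In both paths C1-N7 drops to a single bond and C5-C8 drops to a double bond. Each product holds a five-membered ring.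

What would one say from the structures alone? The forecaster reasoned that neither partner was strongly polarized. It judged that the arm would exert only a mild pull through the saturated link. It reasoned that O6 on C5 would put the arm beside a small atom and away from the cyclopropyl group. The forecaster argued that C8 would keep the larger share of the alkyne's accepting orbital and, mistakenly, that this would suit C1, when such a share would better suit O6, the nitrone's nucleophilic end. It reasoned that O6 would reach C5 with its high-lying lone pair. Both effects were thought to point the same way. The forecaster expected that the substituted carbon at oxygen path would have the lower barrier, and it guessed a figure for the gap between the two paths.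

The level is ωB97M-V/def2-TZVP//B3LYP-D3(BJ)/def2-SVP in the gas phase, the energies are given in electronic energy and a barrier is counted from the separated molecules, unless something else is named. On the direction: the blind forecast that the substituted carbon at oxygen path would have the lower barrier holds: the barrier in electronic energy above the separated molecules at ωB97M-V/def2-TZVP//B3LYP-D3(BJ)/def2-SVP in the gas phase on the substituted carbon at oxygen path, 11.5 kcal/mol, is lower than that on the substituted carbon at carbon path, 13.0 kcal/mol. The blind forecast of 2.0 kcal/mol for the gap by which the substituted carbon at oxygen path would lie below the other, both barriers taken in electronic energy above the separated molecules at ωB97M-V/def2-TZVP//B3LYP-D3(BJ)/def2-SVP in the gas phase, came out 0.5 kcal/mol too large, which counts as a hit.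

Now we walk each path up to its saddle point and ask what the structure looks like there. By bond order is meant the Wiberg bond order in the IAO basis, at B3LYP-D3(BJ)/def2-SVP. We begin with oxygen on the substituted carbon, where the reacting atoms form a ring of five atoms. The optimised structure has C1-C8 at 2.12 Å and O6-C5 at 2.21 Å at the transition state of the substituted carbon at oxygen path. How far has each forming bond come at that point? C1-C8 has made 38% of its change in bond order, and O6-C5 has made 26% of its change in bond order.

We turn to the other pairing, which also brings the reacting atoms into a ring of five atoms. Its optimised structure has C1-C5 at 2.16 Å and O6-C8 at 2.09 Å at the transition state of the substituted carbon at carbon path. We ask the same question of these two bonds. C1-C5 has made 37% of its change in bond order, and O6-C8 has made 32% of its change in bond order. C1-C5 and O6-C8 are about equally far along at the transition state of the substituted carbon at carbon path. For the position on the path, the transition state is early in both paths.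

Now we set the two paths side by side. The substituted carbon at oxygen path is favoured over the substituted carbon at carbon path, of the paths computed, and the barrier in electronic energy above the separated molecules at ωB97M-V/def2-TZVP//B3LYP-D3(BJ)/def2-SVP in the gas phase of the substituted carbon at carbon path lies 1.5 kcal/mol above that of the substituted carbon at oxygen path. As for the two products, the calculation finds that the reaction energy in electronic energy between the separate, relaxed molecules of the two sides at ωB97M-V/def2-TZVP//B3LYP-D3(BJ)/def2-SVP in the gas phase on the substituted carbon at oxygen path, -52.9 kcal/mol, is lower than that on the substituted carbon at carbon path, -51.1 kcal/mol. Another pair of barriers from the calculation belongs on the board: the barrier in electronic energy above the separated molecules at B3LYP-D3(BJ)/def2-SVP in the gas phase on the substituted carbon at oxygen path, 5.2 kcal/mol, is lower than that on the substituted carbon at carbon path, 7.7 kcal/mol.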